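The question: for the step `CC(C)/[CH:9]=[S+:2]/[O-:3].c1cncc(C[C:5]#[CH:7])c1>>CC(C)[C@@H:9]1[S:2][O:3][C:5](Cc2cccnc2)=[CH:7]1`, how high is the barrier, and what number does it take in each kind of energy?

Two bonds have to be made, C9-C7 and O3-C5. No bond is drawn as lost altogether. C9-S2 drops to a single bond, and C7-C5 is drawn triple in the alkyne and double in the product. S2 and O3 stay bonded to each other and lose their formal charges. C9 carries the isopropyl group and one hydrogen. C7 is the terminal carbon of the alkyne, and C5 carries the methylene group linked to the pyridine ring. The new ring, made of C9, S2, O3, C5 and C7, has five atoms as drawn.

As drawn, from left to right, this step is a 1,3-dipolar cycloaddition of a sulfine (a thiocarbonyl oxide) to an alkyne.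

Two things are open. How high does the saddle point of this step stand above the separated molecules, and how does that figure move from one kind of energy to the next? And where does the step end up once the ring has closed?

Throughout, energies are given in electronic energy at ωB97M-V/def2-TZVP//B3LYP-D3(BJ)/def2-SVP in the gas phase, unless something else is named, and a barrier is counted from the separated molecules. The computed climb is a 20.1 kcal/mol barrier in electronic energy above the separated molecules at ωB97M-V/def2-TZVP//B3LYP-D3(BJ)/def2-SVP in the gas phase. All the figures that come next belong to this same saddle point, and each of them is a correct barrier of it.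

Zero-point energy is the first term to bring in, and the calculation arrives at a 20.9 kcal/mol barrier in electronic energy with zero-point energy above the separated molecules at ωB97M-V/def2-TZVP//B3LYP-D3(BJ)/def2-SVP in the gas phase. Going from electronic energy to electronic energy with zero-point energy at B3LYP-D3(BJ)/def2-SVP in the gas phase moves the barrier, counted from the separated molecules, by 0.8 kcal/mol, which counts as about the same.

The enthalpy comes next, with a 20.6 kcal/mol barrier in enthalpy above the separated molecules at ωB97M-V/def2-TZVP//B3LYP-D3(BJ)/def2-SVP in the gas phase. Going from electronic energy to enthalpy at B3LYP-D3(BJ)/def2-SVP in the gas phase moves the barrier, counted from the separated molecules, by 0.5 kcal/mol, which counts as about the same.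

The quantity that enters the rate constant in transition-state theory is the gap between the saddle point and its starting molecules at a stated temperature and standard state.

In the harmonic treatment the climb comes out as a 33.3 kcal/mol barrier in free energy (harmonic, 1 atm) above the separated molecules at ωB97M-V/def2-TZVP//B3LYP-D3(BJ)/def2-SVP in the gas phase. Going from electronic energy to free energy (harmonic, 1 atm) at B3LYP-D3(BJ)/def2-SVP in the gas phase raises the barrier, counted from the separated molecules, by 13.2 kcal/mol.

With the low modes after Grimme, the computed climb is a 34.6 kcal/mol barrier in free energy (low modes after Grimme, 1 atm) above the separated molecules at ωB97M-V/def2-TZVP//B3LYP-D3(BJ)/def2-SVP in the gas phase. Going from electronic energy to free energy (low modes after Grimme, 1 atm) at B3LYP-D3(BJ)/def2-SVP in the gas phase raises the barrier, counted from the separated molecules, by 14.5 kcal/mol.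

The standard state is the remaining choice. The harmonic treatment then has a 31.4 kcal/mol barrier in free energy (harmonic, 1 M) above the separated molecules at ωB97M-V/def2-TZVP//B3LYP-D3(BJ)/def2-SVP in the gas phase. Going from electronic energy to free energy (harmonic, 1 M) at B3LYP-D3(BJ)/def2-SVP in the gas phase raises the barrier, counted from the separated molecules, by 11.3 kcal/mol.

The treatment after Grimme has a 32.7 kcal/mol barrier in free energy (low modes after Grimme, 1 M) above the separated molecules at ωB97M-V/def2-TZVP//B3LYP-D3(BJ)/def2-SVP in the gas phase. Going from electronic energy to free energy (low modes after Grimme, 1 M) at B3LYP-D3(BJ)/def2-SVP in the gas phase raises the barrier, counted from the separated molecules, by 12.6 kcal/mol.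

The step has a -48.1 kcal/mol reaction energy in electronic energy between the minima at the two ends of the path at ωB97M-V/def2-TZVP//B3LYP-D3(BJ)/def2-SVP in the gas phase.

The path shows a -56.6 kcal/mol reaction energy in electronic energy between the minima at the two ends of the path at B3LYP-D3(BJ)/def2-SVP in the gas phase.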